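`COC(OC)[C:4]1([C:7](=[O:5])[N-:1][O:9][C:6](C)=O)CC1`

The reactant contains a three-membered carbon ring that also carries a dimethoxymethyl group. One ring carbon, C4, bears the carbonyl carbon C7, which is doubly bonded to O5 and singly bonded to the negatively charged nitrogen N1. N1 carries the oxygen O9, and O9 carries the acetyl carbon C6. The reaction as drawn is `COC(OC)[C:4]1([C:7](=[O:5])[N-:1][O:9][C:6](C)=O)CC1>>COC(OC)[C:4]1([N:1]=[C:7]=[O:5])CC1.C[C:6](=O)[O-:9]`.

The step drawn here, read from left to right, is a Lossen rearrangement of an O-acyl hydroxamate anion to an isocyanate and a carboxylate ion.

Comparing the two sides, C4-N1 forms, C4-C7 breaks and N1-O9 breaks, and C7-N1 rises to a double bond. The negative charge passes from the nitrogen of the reactant to the departing carboxylate ion. How high is the saddle point that separates these two sides? Which number deserves the name of the barrier, and how does that number move from one kind of energy to the next, from one level of theory to another, and from one medium to another?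

What follows is electronic energy at ωB97M-V/def2-TZVP on geometries from B3LYP-D3(BJ)/ma-def2-SVP (with p functions on hydrogen) in a conductor-like polarizable continuum model of water, with each barrier counted from the minimum at the reactant end of the path, wherever nothing else is named; the geometries were optimised in that medium too. The calculation places the saddle point at a barrier of 30.8 kcal/mol at ωB97M-V/def2-TZVP//B3LYP-D3(BJ)/ma-def2-SVP (with p functions on hydrogen) in a conductor-like polarizable continuum model of water, in electronic energy, above the minimum at the reactant end of the path. With zero-point energy included, the step has a barrier of 28.0 kcal/mol at ωB97M-V/def2-TZVP//B3LYP-D3(BJ)/ma-def2-SVP (with p functions on hydrogen) in a conductor-like polarizable continuum model of water, in electronic energy with zero-point energy, above the minimum at the reactant end of the path. Enthalpy gives a barrier of 28.6 kcal/mol at ωB97M-V/def2-TZVP//B3LYP-D3(BJ)/ma-def2-SVP (with p functions on hydrogen) in a conductor-like polarizable continuum model of water, in enthalpy, above the minimum at the reactant end of the path. The harmonic free energy comes to a barrier of 26.9 kcal/mol at ωB97M-V/def2-TZVP//B3LYP-D3(BJ)/ma-def2-SVP (with p functions on hydrogen) in a conductor-like polarizable continuum model of water, in free energy (harmonic, 1 atm), above the minimum at the reactant end of the path. Treating the low modes after Grimme gives a barrier of 27.1 kcal/mol at ωB97M-V/def2-TZVP//B3LYP-D3(BJ)/ma-def2-SVP (with p functions on hydrogen) in a conductor-like polarizable continuum model of water, in free energy (low modes after Grimme, 1 atm), above the minimum at the reactant end of the path.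

The standard state of a dissolved species names the pressure or concentration to which its free energy refers. The molar standard state gives a barrier of 26.9 kcal/mol at ωB97M-V/def2-TZVP//B3LYP-D3(BJ)/ma-def2-SVP (with p functions on hydrogen) in a conductor-like polarizable continuum model of water, in free energy (harmonic, 1 M), above the minimum at the reactant end of the path. With the low modes after Grimme, the same standard state gives a barrier of 27.1 kcal/mol at ωB97M-V/def2-TZVP//B3LYP-D3(BJ)/ma-def2-SVP (with p functions on hydrogen) in a conductor-like polarizable continuum model of water, in free energy (low modes after Grimme, 1 M), above the minimum at the reactant end of the path.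

The next variable is the level of theory, with the electronic energy as the measure. Keeping the structures of the saddle point and of the minima on both sides as B3LYP-D3(BJ)/ma-def2-SVP (with p functions on hydrogen) gave them, the barrier in electronic energy above the minimum at the reactant end of the path in a conductor-like polarizable continuum model of water is 27.2 kcal/mol at B3LYP-D3(BJ)/ma-def2-SVP (with p functions on hydrogen), 24.7 kcal/mol at B3LYP-D3(BJ)/def2-TZVP, 32.1 kcal/mol at M06-2X/def2-TZVP, 29.2 kcal/mol at PBE0-D3(BJ)/def2-TZVP and 30.8 kcal/mol at ωB97M-V/def2-TZVP.

The medium comes last. Going from the gas phase to a conductor-like polarizable continuum model of dichloromethane at B3LYP-D3(BJ)/ma-def2-SVP (with p functions on hydrogen), both on the geometries optimised in a conductor-like polarizable continuum model of water, in electronic energy, lowers the barrier, counted from the minimum at the reactant end of the path, by 3.1 kcal/mol. For the second medium, going from the gas phase to a conductor-like polarizable continuum model of acetonitrile at B3LYP-D3(BJ)/ma-def2-SVP (with p functions on hydrogen), both on the geometries optimised in a conductor-like polarizable continuum model of water, in electronic energy, lowers the barrier, counted from the minimum at the reactant end of the path, by 3.6 kcal/mol. For the third, going from the gas phase to a conductor-like polarizable continuum model of water at B3LYP-D3(BJ)/ma-def2-SVP (with p functions on hydrogen), both on the geometries optimised in a conductor-like polarizable continuum model of water, in electronic energy, lowers the barrier, counted from the minimum at the reactant end of the path, by 3.7 kcal/mol.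

The step ends at a -30.7 kcal/mol reaction energy at ωB97M-V/def2-TZVP//B3LYP-D3(BJ)/ma-def2-SVP (with p functions on hydrogen) in a conductor-like polarizable continuum model of water, in electronic energy, between the minima at the two ends of the path. The same path shows a -35.6 kcal/mol reaction energy at B3LYP-D3(BJ)/ma-def2-SVP (with p functions on hydrogen) in a conductor-like polarizable continuum model of water, in electronic energy, between the minima at the two ends of the path.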